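We put one molecule on the board, `CO[C:2](=[CH2:6])[O:8][CH2:1]/[CH:5]=[CH:3]/C#N`, and two paths leave it for the same product, `C=C[C@@H](C#N)CC(=O)OC`. They go by different names, a chair on one path and a boat on the other, and the bonds that change are the same on both.

Let us read the labels slowly. C2 carries the methoxy group, the methylene end C6 and the oxygen O8. O8 is joined to C1, C1 to C5 and C5 to C3, and C3 bears the cyano group. Drawn as a whole, the change is `CO[C:2](=[CH2:6])[O:8][CH2:1]/[CH:5]=[CH:3]/C#N>>CO[C:2]([CH2:6][C@H:3](C#N)[CH:5]=[CH2:1])=[O:8]`.

What has to happen can be read from the two structures. C6-C3 forms, a new bond between the methylene end and the carbon that bears the cyano group. O8-C1 breaks. C2-O8 rises to a double bond, and the ester group of the product appears. C1-C5 rises to a double bond. C6-C2 drops to a single bond, and C5-C3 drops to a single bond. All of this belongs to the same step. C6, C2, O8, C1, C5 and C3 are the reacting atoms, and at the transition state they form a ring of six atoms.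

Some questions stand open. How long are the forming and the breaking bond at each transition state? How far has each of them come? How high is each barrier from the reactant the paths share? And what goes with the gap between those barriers?

We take the chair path to its saddle point, and the optimised structure shows 2.46 Å for C6-C3 and 1.87 Å for O8-C1 at the chair transition state. We go back to the reactant and take the boat path, where the calculation has 2.55 Å for C6-C3 and 1.88 Å for O8-C1 at the boat transition state.

For how far each bond has changed we need a yardstick: bond orders are Wiberg bond orders in the IAO basis, at B3LYP-D3(BJ)/def2-SVP. Which of the two bonds has come further on each path? O8-C1 is further along than C6-C3 at the chair transition state, and at the boat transition state, O8-C1 is further along than C6-C3. Where along the path do the two saddle points stand? The transition state is early in both paths.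

Now we turn to energies, and the level is ωB97M-V/def2-TZVP//B3LYP-D3(BJ)/def2-SVP in the gas phase and the energies are given in electronic energy, unless something else is named; a barrier is counted from the reactant at its lowest located minimum. Both paths join the same two structures, and the reaction energy in electronic energy between the separate, relaxed molecules of the two sides at ωB97M-V/def2-TZVP//B3LYP-D3(BJ)/def2-SVP in the gas phase on the chair path, -33.2 kcal/mol, and that on the boat path, -33.2 kcal/mol, are about the same. Now the barriers themselves: from the chair path to the boat path the barrier in electronic energy above the reactant at its lowest located minimum at ωB97M-V/def2-TZVP//B3LYP-D3(BJ)/def2-SVP in the gas phase goes up by 2.6 kcal/mol, from 27.0 kcal/mol to 29.6 kcal/mol. On those two barriers, the chair path is favoured over the boat path, of the paths computed. A second pair of barriers stands on the board beside these: the barrier in electronic energy above the reactant at its lowest located minimum at B3LYP-D3(BJ)/def2-SVP in the gas phase on the boat path, 23.7 kcal/mol, is higher than that on the chair path, 21.7 kcal/mol.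

What sets the two transition states apart? The two paths are about the same in the O8-C1 distance, the share of its change in bond order that C6-C3 has made and the share of its change in bond order that O8-C1 has made, all at the transition state. Our next look goes to the forming bond: C6-C3 at the boat transition state, 2.55 Å, is longer than that bond at the chair transition state, 2.46 Å.

Does the C6-C3 distance at the transition state go along with the barrier here?

In this pair the lower barrier in electronic energy above the reactant at its lowest located minimum at ωB97M-V/def2-TZVP//B3LYP-D3(BJ)/def2-SVP in the gas phase goes with the shorter C6-C3 distance at the transition state.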